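`Clc1cccc([C:1]2=[CH:3][CH:6]=[CH:9][C@H:5]2[SiH3:7])c1`

I start with the structures. The central ring is a five-membered carbon ring. C5 carries the silyl group and one hydrogen, and it is bonded to C1 and C9. C1 carries the chlorinated benzene ring. C1 is double-bonded to C3, and C6 is double-bonded to C9. I write the step down: `Clc1cccc([C:1]2=[CH:3][CH:6]=[CH:9][C@H:5]2[SiH3:7])c1>>Clc1cccc([C:1]2=[CH:5][C@H:9]([SiH3:7])[CH:6]=[CH:3]2)c1`. As drawn, from left to right, this step is a [1,5]-sigmatropic shift of a silyl group around a cyclopentadiene ring.

I track the bonds. Si7 leaves C5 and ends up on C9, so Si7-C9 is the new bond and Si7-C5 breaks. C5-C1 rises to a double bond. C6-C3 rises to a double bond. C9-C6 drops to a single bond. C3-C1 drops to a single bond.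

Now my questions. How high is the barrier? What number do I get for each kind of energy? What do other levels give on the same geometries? What does solvent do? Where does the step end?

I need a convention first. Unless something else is named, an energy here is an electronic energy at ωB97M-V/def2-TZVP on geometries from B3LYP-D3(BJ)/def2-SVP in the gas phase, and a barrier is counted from the reactant at its lowest located minimum. I begin with the plain number: this step has a barrier in electronic energy above the reactant at its lowest located minimum at ωB97M-V/def2-TZVP//B3LYP-D3(BJ)/def2-SVP in the gas phase that comes to 12.5 kcal/mol.

Now I bring in the vibrations. With zero-point energy included, I get a barrier in electronic energy with zero-point energy above the reactant at its lowest located minimum at ωB97M-V/def2-TZVP//B3LYP-D3(BJ)/def2-SVP in the gas phase that comes to 12.1 kcal/mol. Enthalpy is next, and the step shows a barrier in enthalpy above the reactant at its lowest located minimum at ωB97M-V/def2-TZVP//B3LYP-D3(BJ)/def2-SVP in the gas phase that comes to 11.7 kcal/mol. I move on to free energy with harmonic modes and write down a barrier in free energy (harmonic, 1 atm) above the reactant at its lowest located minimum at ωB97M-V/def2-TZVP//B3LYP-D3(BJ)/def2-SVP in the gas phase that comes to 12.6 kcal/mol.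

The treatment after Grimme gives each vibration an entropy between that of a harmonic oscillator and that of a free rotor, the softer vibrations lying closer to the rotor, while zero-point energy and enthalpy stay harmonic. With that treatment, the calculation finds a barrier in free energy (low modes after Grimme, 1 atm) above the reactant at its lowest located minimum at ωB97M-V/def2-TZVP//B3LYP-D3(BJ)/def2-SVP in the gas phase that comes to 12.6 kcal/mol.

The standard state is the last choice of this kind. I change it and keep the harmonic modes, which gives a barrier in free energy (harmonic, 1 M) above the reactant at its lowest located minimum at ωB97M-V/def2-TZVP//B3LYP-D3(BJ)/def2-SVP in the gas phase that comes to 12.6 kcal/mol. The treatment after Grimme at that standard state leaves me with a barrier in free energy (low modes after Grimme, 1 M) above the reactant at its lowest located minimum at ωB97M-V/def2-TZVP//B3LYP-D3(BJ)/def2-SVP in the gas phase that comes to 12.6 kcal/mol.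

Next I hold the geometries and change the level. With the saddle point and the minima on both sides kept as optimised at B3LYP-D3(BJ)/def2-SVP, the barrier in electronic energy above the reactant at its lowest located minimum in the gas phase comes to 14.7 kcal/mol at B3LYP-D3(BJ)/def2-SVP, 14.1 kcal/mol at B3LYP/6-31G(d), 11.6 kcal/mol at M06-2X/def2-TZVP, 12.0 kcal/mol at PBE0-D3(BJ)/def2-SVP and 12.5 kcal/mol at ωB97M-V/def2-TZVP. I take the level of the geometries as my reference. For the first comparison, in electronic energy in the gas phase, the change from B3LYP-D3(BJ)/def2-SVP to B3LYP/6-31G(d)//B3LYP-D3(BJ)/def2-SVP moves the barrier, counted from the reactant at its lowest located minimum, by 0.6 kcal/mol, which counts as about the same. Next, in electronic energy in the gas phase, the change from B3LYP-D3(BJ)/def2-SVP to M06-2X/def2-TZVP//B3LYP-D3(BJ)/def2-SVP lowers the barrier, counted from the reactant at its lowest located minimum, by 3.1 kcal/mol. Then, in electronic energy in the gas phase, the change from B3LYP-D3(BJ)/def2-SVP to PBE0-D3(BJ)/def2-SVP//B3LYP-D3(BJ)/def2-SVP lowers the barrier, counted from the reactant at its lowest located minimum, by 2.6 kcal/mol.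

Solvent comes last, and I take one model at a time. Going from the gas phase to a conductor-like polarizable continuum model of acetonitrile at B3LYP-D3(BJ)/def2-SVP, in electronic energy, moves the barrier, counted from the reactant at its lowest located minimum, by 0.2 kcal/mol, which counts as about the same. Next, going from the gas phase to the SMD (solvation model based on density) continuum model of acetonitrile at B3LYP-D3(BJ)/def2-SVP, in electronic energy, moves the barrier, counted from the reactant at its lowest located minimum, by 0.3 kcal/mol, which counts as about the same. Then, going from the gas phase to a conductor-like polarizable continuum model of toluene at B3LYP-D3(BJ)/def2-SVP, in electronic energy, moves the barrier, counted from the reactant at its lowest located minimum, by 0.1 kcal/mol, which counts as about the same. Finally, going from the gas phase to the SMD (solvation model based on density) continuum model of toluene at B3LYP-D3(BJ)/def2-SVP, in electronic energy, moves the barrier, counted from the reactant at its lowest located minimum, by 0.2 kcal/mol, which counts as about the same.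

Now I look at where the step leads. The step has a reaction energy in electronic energy between the minima at the two ends of the path at ωB97M-V/def2-TZVP//B3LYP-D3(BJ)/def2-SVP in the gas phase that comes to 0.7 kcal/mol. It also shows a reaction energy in electronic energy between the minima at the two ends of the path at B3LYP-D3(BJ)/def2-SVP in the gas phase that comes to 1.8 kcal/mol.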